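Two bonds have to be made in `F[C:1]F.COC(OC)[C:3](C)=[CH2:4]>>COC(OC)[C@@:3]1(C)[C:1](F)(F)[CH2:4]1`, C1-C3 and C1-C4, and none has to be broken outright. As drawn, from left to right, this step is an addition of a singlet carbene to an alkene (cyclopropanation). Two molecules stand on the left. One, `F[C:1]F`, is difluorocarbene: C1 carries two fluorine atoms and no hydrogen, and it has two bonds in all. The other, `[CH2:4]=[C:3](C)C(OC)OC`, is an alkene whose double bond joins C3 to C4. C4 is a methylene end with two hydrogens. C3 carries a methyl group and a dimethoxymethyl group, whose carbon bears two methoxy groups and one hydrogen. One molecule stands on the right, `COC(OC)[C@:3]1(C)[CH2:4][C:1]1(F)F`, a cyclopropane. Its ring is made of C1, C3 and C4. C3-C4 drops to a single bond in the same step. C1 now has four bonds, two to fluorine and two to carbon. C3 now has four different neighbours, namely C1, C4, the methyl group and the dimethoxymethyl group, and the product is drawn with one defined configuration at that centre. Each reaction energy is taken between the separate, relaxed molecules of the two sides; electronic energies in the gas phase are used throughout; both levels are run on one set of geometries, from B3LYP-D3(BJ)/def2-SVP. For this step the calculation gives a reaction energy of -54.9 kcal/mol at M06-2X/def2-TZVP and of -51.1 kcal/mol at ωB97M-V/def2-TZVP, a shift of +3.8 kcal/mol. For this class (153 counted steps), the shift has its median at +2.9 kcal/mol; +2.3 kcal/mol to +3.4 kcal/mol holds eight of ten; this step is among those counted and lies over that span. As to a further step of the class, its reaction energy at M06-2X/def2-TZVP plus 2.9 kcal/mol stands for the one at ωB97M-V/def2-TZVP, allowing 0.6 kcal/mol, as far as that span reaches from the median; such a margin covers the move from one level to the other and says nothing of the error left at the second. Applied to this step, the rule turns -54.9 kcal/mol into -52.0 kcal/mol (plus 2.9 kcal/mol), where ωB97M-V/def2-TZVP gives -51.1 kcal/mol; the two values lie 0.9 kcal/mol apart, outside the margin; the rule aside, 3.8 kcal/mol separates the value at M06-2X/def2-TZVP from the value at ωB97M-V/def2-TZVP.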